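Two bonds have to be made and none broken in `[N-:6]=[N+:9]=[O:1].Cc1ccc([C:2]#[C:3]C)cc1>>Cc1ccc(-[c:2]2[o:1][n:9][n:6][c:3]2C)cc1`: O1-C2 and N6-C3. The step drawn here, read from left to right, is a 1,3-dipolar cycloaddition of nitrous oxide to an alkyne. Nitrous oxide, `[N-:6]=[N+:9]=[O:1]`, is an open chain of three atoms: N6 at one end with a formal negative charge, N9 in the centre with a formal positive charge, and O1 at the other end, each link drawn as a double bond. The alkyne `Cc1ccc([C:2]#[C:3]C)cc1` is an internal one: C2 carries a para-tolyl group, C3 carries a methyl group, and neither alkyne carbon bears a hydrogen. O1, the oxygen end of the chain, joins C2 on the aryl side, and N6, the nitrogen end, joins C3, the carbon with the methyl group. The product `Cc1ccc(-[c:2]2[o:1][n:9][n:6][c:3]2C)cc1` is a five-membered ring with no formal charge, its atoms in the sequence C2, O1, N9, N6, C3. C2-C3, a triple bond in the alkyne, is a ring bond in the product, and so are O1-N9 and N9-N6, the two double bonds of the chain. Every barrier here is an electronic energy at B3LYP-D3(BJ)/def2-SVP; a barrier is counted from the separated molecules; no structure was relaxed in a solvent model: each such model acts on the gas-phase geometries as they are. In the gas phase this step's barrier is 24.4 kcal/mol; in a conductor-like polarizable continuum model of acetonitrile it is 26.1 kcal/mol; the shift with the change of medium is +1.7 kcal/mol. Taking the 99 counted steps of the class together, the median shift of the barrier is +1.7 kcal/mol; eight of ten lie between +1.3 kcal/mol and +2.3 kcal/mol; this step is one of the counted; it lies within that span. For a further step that belongs to this class, its barrier in the gas phase plus 1.7 kcal/mol stands for the one in the conductor-like model of acetonitrile; the margin that goes with the estimate is 0.6 kcal/mol, the farthest that the span runs from its median; such a margin leaves the continuum model's own error aside. Put to this step, the rule gives 24.4 kcal/mol plus 1.7 kcal/mol, or 26.1 kcal/mol: to the tenth the barrier computed in the conductor-like model of acetonitrile; without the 1.7 kcal/mol of the rule the gap is 1.7 kcal/mol.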